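`Br[C:5]([CH:1]=[CH2:6])=[CH2:9].C/[N:8]=[CH:3]/C1CC1`

One change: the group on C5 is bromo in one member and methoxy in the other. The bromo reaction as drawn is `Br[C:5]([CH:1]=[CH2:6])=[CH2:9].C/[N:8]=[CH:3]/C1CC1>>C[N:8]1[CH2:9][C:5](Br)=[CH:1][CH2:6][C@H:3]1C1CC1`. The methoxy diene is `CO[C:5]([CH:1]=[CH2:6])=[CH2:9]`, and its partner is the same molecule, `C/[N:8]=[CH:3]/C1CC1`.

Reading the drawing: two bonds form, C6-C3 and C9-N8, and a ring of six atoms closes. C5-C9 drops to a single bond, C1-C5 rises to a double bond, and C6-C1 and C3-N8 drop to single bonds. C5 is not an atom that gains or loses a bond. It stands next to C9, one end of the new C9-N8 bond, and C1 lies between it and C6, so the group sits one atom away from one bond-forming site and two from the other.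

What does swapping bromo for methoxy do to the barrier? And what happens to each new bond at the transition state?

For the energies in these notes, unless something else is named, an energy here is an electronic energy at ωB97M-V/def2-TZVP on geometries from B3LYP-D3(BJ)/def2-SVP in the gas phase and a barrier is counted from the separated molecules. In the calculation, going from the bromo member to the methoxy member raises the barrier in electronic energy above the separated molecules at ωB97M-V/def2-TZVP//B3LYP-D3(BJ)/def2-SVP in the gas phase by 7.0 kcal/mol, from 23.6 kcal/mol to 30.6 kcal/mol.

Now the transition states, starting at the neighbour of C5. How long is C9-N8 in each member? C9-N8 at the transition state of the methoxy member, 1.97 Å, is longer than that bond at the transition state of the bromo member, 1.81 Å. Then the bond at the far end of the diene, C6-C3: C6-C3 at the transition state of the methoxy member, 2.27 Å, is shorter than that bond at the transition state of the bromo member, 2.74 Å.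

Next, how far the bonds have come, where the bond orders are of Wiberg's kind, in the IAO basis, at B3LYP-D3(BJ)/def2-SVP. For the two members, the two forming bonds have made 37% of their change in bond order on average at the transition state of the bromo member, and the two forming bonds have made 42% of their change in bond order on average at the transition state of the methoxy member. Within the bromo member, C9-N8 is further along than C6-C3 at the transition state of the bromo member.

How evenly do the two bonds change? The synchronicity at the transition state of the methoxy member, 0.86, is larger than that at the transition state of the bromo member, 0.49. Placing each saddle point on its path, the transition state of the bromo member is early, and the transition state of the methoxy member is central.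

The step ends at `CN1CC(Br)=CC[C@H]1C1CC1` for bromo and `COC1=CC[C@@H](C2CC2)N(C)C1` for methoxy. For these two ends, the reaction energy in electronic energy between the separate, relaxed molecules of the two sides at ωB97M-V/def2-TZVP//B3LYP-D3(BJ)/def2-SVP in the gas phase for the bromo member, -34.0 kcal/mol, is lower than that for the methoxy member, -31.7 kcal/mol.

One note for later, from the geometry calculation: the barrier in electronic energy above the separated molecules at B3LYP-D3(BJ)/def2-SVP in the gas phase for the bromo member, 17.0 kcal/mol, is lower than that for the methoxy member, 24.1 kcal/mol.

Does the C6-C3 distance at the transition state go along with the barrier here?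

In this pair the lower barrier in electronic energy above the separated molecules at ωB97M-V/def2-TZVP//B3LYP-D3(BJ)/def2-SVP in the gas phase goes with the longer C6-C3 distance at the transition state.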